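`[CH:8]#[N+:7][NH-:4].C[C:9](C)=[CH:2]C1CC1`

Two methyl groups sit on C9, one end of the alkene; the other end, C2, carries a hydrogen and a cyclopropyl ring. In the second molecule, C8 bears a hydrogen and a triple bond to N7, which holds the formal positive charge, while N4, joined to N7 by a single bond, bears a hydrogen and the formal negative charge. The chain C8, N7, N4 has two ends, C8 and N4, and the alkene has two carbons, C9 and C2. The reaction as drawn is `[CH:8]#[N+:7][NH-:4].C[C:9](C)=[CH:2]C1CC1>>C[C:9]1(C)[CH:8]=[N:7][NH:4][C@@H:2]1C1CC1`. The step drawn here, read from left to right, is a 1,3-dipolar cycloaddition of a nitrile imine to an alkene. Two bonds form, C8-C9 and N4-C2, and the product is a five-membered ring of C8, N7, N4, C2 and C9. In that ring C8-N7 is drawn as a double bond, and C9-C2 drops to a single bond. C9 keeps both methyl groups and C2 keeps the cyclopropyl ring, a three-membered ring on both sides of the arrow. C8 and N4 each keep their hydrogen, and C2 is a stereocentre in the product as drawn. What stands open is where the transition state lies on the path, how high it stands, and what lengths and bond orders the two new bonds reach on the way.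

Where on the path does the transition state lie? The transition state comes at 29% of the stretch of the path in which the bonds change. The path has a single stage. The bond orders are of Wiberg's kind, in the IAO basis. How far have the bond changes come at the transition state? Judged by how far the bond changes have come at the transition state, 24% on average (under 40% early, over 60% late), the transition state is early; the per cent of the stretch says where it lies on the way, which is another measure. For its height, a convention is needed: here the level is B3LYP-D3(BJ)/def2-SVP in the gas phase, energies are told in electronic energy and a barrier is measured from the complex of the two partners, save where something else is named. How high does the transition state stand? The calculation yields a barrier that comes to 15.4 kcal/mol in electronic energy above the complex of the two partners at B3LYP-D3(BJ)/def2-SVP in the gas phase. Beside it stands a barrier that comes to 17.3 kcal/mol in electronic energy above the complex of the two partners at ωB97M-V/def2-TZVP//B3LYP-D3(BJ)/def2-SVP in the gas phase. What lengths and bond orders do C8-C9 and N4-C2 have on the stretch past the transition state? Once 49% of the stretch of the path in which the bonds change lies behind, the electronic energy at B3LYP-D3(BJ)/def2-SVP in the gas phase has come to 9.4 kcal/mol above the complex of the two partners; C8-C9 measures 2.00 Å (bond order 0.57), N4-C2 measures 2.29 Å (0.44). What do C8-C9 and N4-C2 measure towards the close of the stretch? Once 97% of that stretch lies behind, the energy has come to -38.3 kcal/mol; C8-C9 measures 1.55 Å (bond order 0.96), N4-C2 measures 1.72 Å (0.87). The path goes on beyond the point at 97% of that stretch: the energy there is still 15.1 kcal/mol above the minimum at the product end of the path. The step has a reaction energy of -53.4 kcal/mol in electronic energy between the minima at the two ends of the path at B3LYP-D3(BJ)/def2-SVP in the gas phase.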